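Before any number, what does the drawing settle? The trifluoromethoxy member is drawn as `[BH3-:2][NH3+:4].C/[CH:3]=[N:1]/c1ccc(OC(F)(F)F)cc1>>[BH2:2][NH2:4].C[CH2:3][NH:1]c1ccc(OC(F)(F)F)cc1`. On the imine, C3 bears a methyl group and a hydrogen, and N1 bears the aryl ring. B2 and N4 of the other reactant are bonded to each other and otherwise carry only hydrogens. In the trifluoromethoxy member the ring carries that group para to N1; the chloro member, with the imine `C/[CH:3]=[N:1]/c1ccc(Cl)cc1`, carries a chlorine atom at the same position. Neither group stands on an atom that gains or loses a bond, or next to one. As drawn, H2-C3 and H4-N1 form, and B2-H2 and H4-N4 break.

What should so remote a group do? The forecaster reasoned that its influence would reach the reacting atoms through the ring alone. One would expect both groups to draw electrons from the ring, and that should make C3 more receptive to H2. The forecaster reasoned that N1 would become a weaker acceptor for H4, which should partly cancel the first effect. The forecaster judged trifluoromethoxy the somewhat stronger withdrawing group. The forecaster concluded that the two barriers would be essentially the same, and it expected the trifluoromethoxy member to lie marginally below the chloro member.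

Read every energy as electronic energy at ωB97M-V/def2-TZVP on geometries from B3LYP-D3(BJ)/def2-SVP in the gas phase unless the sentence names something else, and every barrier as measured from the separated molecules. Turning to the two barriers: the blind forecast that the two barriers would come out about the same does not hold: the barrier in electronic energy above the separated molecules at ωB97M-V/def2-TZVP//B3LYP-D3(BJ)/def2-SVP in the gas phase for the chloro member, 11.3 kcal/mol, is higher than that for the trifluoromethoxy member, 9.7 kcal/mol. On the width of the gap, the blind forecast of 0.4 kcal/mol for the gap between the two barriers in electronic energy above the separated molecules at ωB97M-V/def2-TZVP//B3LYP-D3(BJ)/def2-SVP in the gas phase came out 1.2 kcal/mol too small. What, then, does the change do from one member to the other? The barrier in electronic energy above the separated molecules at ωB97M-V/def2-TZVP//B3LYP-D3(BJ)/def2-SVP in the gas phase of the chloro member lies 1.6 kcal/mol above that of the trifluoromethoxy member.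

The transition states have to be examined bond by bond, and a scale is needed for that: the bond orders are of Wiberg's kind, in the IAO basis, at B3LYP-D3(BJ)/def2-SVP. The changed ring hangs on N1. The bond to ask about now is H4-N1, set against H4-N4, the bond that H4 leaves. H4-N4 and H4-N1 are about equally far along at the transition state of the trifluoromethoxy member, and H4-N4 and H4-N1 are about equally far along at the transition state of the chloro member.

The other hydrogen, H2, travels from B2 to C3, the atom that carries no ring. How do B2-H2 and H2-C3 stand? At the transition state of the trifluoromethoxy member, B2-H2 and H2-C3 are about equally far along, and B2-H2 and H2-C3 are about equally far along at the transition state of the chloro member.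

How do the two hydrogens stand against each other in the trifluoromethoxy member? At the transition state of the trifluoromethoxy member, H4-N1 is less advanced than H2-C3, and at the transition state of the trifluoromethoxy member, H4-N1 is less advanced than B2-H2. B2-H2 is further along than H4-N4 at the transition state of the trifluoromethoxy member.

Do the members part company anywhere in this bookkeeping? The two members are about the same in the mean share of their change in bond order that the four forming and breaking bonds have made, the share of its change in bond order that H4-N1 has made, the share of its change in bond order that H2-C3 has made, the share of its change in bond order that H4-N4 has made, the share of its change in bond order that B2-H2 has made and the synchronicity, all at the transition state. Where on the path does the saddle point stand? The transition state is early in both members.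

And where does the step end, with `BN` and the amine `CCNc1ccc(OC(F)(F)F)cc1` on the product side? The reaction energy in electronic energy between the separate, relaxed molecules of the two sides at ωB97M-V/def2-TZVP//B3LYP-D3(BJ)/def2-SVP in the gas phase for the trifluoromethoxy member, -29.7 kcal/mol, and that for the chloro member, -29.5 kcal/mol, are about the same.

The sceptic's last question is how the two barriers look on the second set of energies. The barrier in electronic energy above the separated molecules at B3LYP-D3(BJ)/def2-SVP in the gas phase for the trifluoromethoxy member, 2.4 kcal/mol, and that for the chloro member, 3.1 kcal/mol, are about the same.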